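The bonds to be made and broken in `Fc1cccc([C@H:2]2[CH2:6][C:5](C(F)(F)F)=[N:8]2)c1>>Fc1cccc(/[CH:2]=[N:8]\[C:5](C(F)(F)F)=[CH2:6])c1` all lie among the four atoms C2, C5, C6 and N8. The reactant is a four-membered ring of three carbons and one nitrogen, with one double bond inside the ring. C2 is a stereocentre that carries one hydrogen and a phenyl ring with a fluorine at its meta position. C6 is a methylene group that stands between C2 and C5. C5 carries the trifluoromethyl group and is doubly bonded to N8, and N8 has no substituent beyond its two ring neighbours. The aryl ring on C2 stands next to N8 and C6, and the trifluoromethyl group on C5 stands next to the same two atoms. The ring opens when C6-C2 breaks, and C2 and C6 become the two ends of an open chain that runs through N8 and C5. N8-C2 rises to a double bond, drawn with the aryl ring and C5 on the same side of it, and C2 is no longer a stereocentre. C6-C5 rises to a double bond, and C6 is now a terminal methylene. C5-N8 drops to a single bond, and N8 now links the two double bonds. For this reaction's class there is a card (a summary in numbers, counted over reactions of one class), made from 40 reactions that we computed ourselves; as drawn, each is a four-electron ring opening of a 1-azetine; these reactions all start from a 1-azetine with a trifluoromethyl group at position 2 and a group at position 4; for each the path counted is the one that forms the new carbon-nitrogen double bond in the (Z) form. At ωB97M-V/def2-TZVP//B3LYP-D3(BJ)/def2-SVP in the gas phase, all energies are electronic; a barrier counts from the minimum at the reactant end of the path. The card's barriers have a median of 39.2 kcal/mol; eight of ten lie between 36.0 kcal/mol and 41.2 kcal/mol. For a member left out, the estimate by the others' median lies 1.6 kcal/mol from its calculated barrier on the mean; it comes within two kcal/mol for 72% of the members. Left out in its turn, this reaction is given 39.2 kcal/mol. 39.2 kcal/mol is the barrier from this reaction's own calculation. Of the card's barriers eight in ten fill a range, and this one lies inside it. Estimate and calculation agree to the tenth, where the card's mean error is 1.6 kcal/mol. At the saddle point, C6-C2 spans 2.13 Å to 2.16 Å over the card's middle eight tenths, is estimated at 2.15 Å and calculated at 2.15 Å.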